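The groups next to the reacting atoms can be read straight off the drawing: `CO/[CH:9]=[CH:1]/[CH2:5][O:6][C:7](SC)=[S:2]>>CO[C@@H:9]([CH:1]=[CH2:5])[S:2][C:7](SC)=[O:6]`. On the left, C9 carries a methoxy group and a double bond to C1. C1 is joined to C5, a methylene carbon, and C5 holds O6. O6 leads to C7, which bears the thiono sulfur S2 and a methylthio group. On the right, C9 holds the methoxy group, S2 and a vinyl group built from C1 and C5. Read across the arrow, S2-C9 forms and O6-C5 breaks. C1-C9 drops to a single bond, C5-C1 rises to a double bond, C7-O6 rises to a double bond, and S2-C7 drops to a single bond. At the saddle point the reacting atoms form a ring of six atoms, a boat.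

As drawn, from left to right, this step is a [3,3] rearrangement of an O-allylic thiono compound to the S-allylic thiolo compound, drawn as one step.

When I plan a route, I want one number for a step, and a calculation can offer several for the same saddle point. How high is the barrier? From which point is it counted? What happens to the number with another method, and with a surrounding medium?

A convention comes in here: energies are given in electronic energy at ωB97M-V/def2-TZVP//B3LYP-D3(BJ)/def2-SVP in the gas phase and a barrier is counted from the reactant at its lowest located minimum, unless something else is named. The step faces a 23.1 kcal/mol barrier above the reactant at its lowest located minimum, in electronic energy at ωB97M-V/def2-TZVP//B3LYP-D3(BJ)/def2-SVP in the gas phase.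

One molecule goes in and one comes out. Its path to the saddle point has a minimum at the reactant end, a starting point of its own, and the count from there shows a 23.1 kcal/mol barrier above the minimum at the reactant end of the path, in electronic energy at ωB97M-V/def2-TZVP//B3LYP-D3(BJ)/def2-SVP in the gas phase.

The same structures can go through other methods. Keeping the structures of the saddle point and of the minima on both sides as B3LYP-D3(BJ)/def2-SVP gave them, the barrier in electronic energy above the reactant at its lowest located minimum in the gas phase is 18.2 kcal/mol at B3LYP-D3(BJ)/def2-SVP, 16.4 kcal/mol at B3LYP-D3(BJ)/def2-TZVP, 23.5 kcal/mol at M06-2X/6-311+G(d,p), 22.9 kcal/mol at ωB97X-D/def2-TZVP and 23.1 kcal/mol at ωB97M-V/def2-TZVP. Each method can also be set against the level that produced the geometries. First, with B3LYP-D3(BJ)/def2-SVP as the reference, B3LYP-D3(BJ)/def2-TZVP//B3LYP-D3(BJ)/def2-SVP gives a barrier, counted from the reactant at its lowest located minimum, that is 1.8 kcal/mol lower, in electronic energy in the gas phase. Then, with B3LYP-D3(BJ)/def2-SVP as the reference, M06-2X/6-311+G(d,p)//B3LYP-D3(BJ)/def2-SVP gives a barrier, counted from the reactant at its lowest located minimum, that is 5.3 kcal/mol higher, in electronic energy in the gas phase. The third comparison is this: with B3LYP-D3(BJ)/def2-SVP as the reference, ωB97X-D/def2-TZVP//B3LYP-D3(BJ)/def2-SVP gives a barrier, counted from the reactant at its lowest located minimum, that is 4.7 kcal/mol higher, in electronic energy in the gas phase.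

The last question is what a surrounding medium does to the number, and the calculation tries two media, each with two models. For the first medium, the barrier, counted from the reactant at its lowest located minimum, falls by 2.1 kcal/mol on the way from the gas phase into a conductor-like polarizable continuum model of toluene, at B3LYP-D3(BJ)/def2-SVP, in electronic energy, and the barrier, counted from the reactant at its lowest located minimum, falls by 1.7 kcal/mol on the way from the gas phase into the SMD (solvation model based on density) continuum model of toluene, at B3LYP-D3(BJ)/def2-SVP, in electronic energy. For the second, the barrier, counted from the reactant at its lowest located minimum, falls by 4.0 kcal/mol on the way from the gas phase into a conductor-like polarizable continuum model of acetonitrile, at B3LYP-D3(BJ)/def2-SVP, in electronic energy, and the barrier, counted from the reactant at its lowest located minimum, falls by 3.7 kcal/mol on the way from the gas phase into the SMD (solvation model based on density) continuum model of acetonitrile, at B3LYP-D3(BJ)/def2-SVP, in electronic energy.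

That leaves the other side of the saddle point, the thiolo compound on the right of the arrow. The step shows a reaction energy that comes to -3.4 kcal/mol between the minima at the two ends of the path, in electronic energy at B3LYP-D3(BJ)/def2-SVP in the gas phase. The step has a reaction energy that comes to -4.9 kcal/mol between the minima at the two ends of the path, in electronic energy at ωB97M-V/def2-TZVP//B3LYP-D3(BJ)/def2-SVP in the gas phase.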